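We begin with the rings. A thiophene shares one edge with a six-membered ring that holds an oxygen and two carbons each carrying a pair of methyl groups, and a five-membered lactam hangs from the thiophene through an amide link. We put the labels on the board: `CC1(C)c2s[c:1]([NH:8][C:5](=[O:4])[C@H:7]3C(NC[CH2:6]3)=[O:2])c(c2CC(C)(O1)C)C(N)=O`. Thiophene carbon C1 carries N8, N8 carries the carbonyl carbon C5, and C5 carries C7, a ring carbon of the lactam. The sulfur sits on one side of C1, and a primary carboxamide sits on the other. The moving part is C5-N8. What happens here is a rotation about the bond from carbon to nitrogen in an N-aryl amide. We keep these labels in view for the whole walk. A neural network potential named OrbMol v2 provided both geometries and energies.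

The forecast came first, from someone who saw the drawing, the kind of step and a note on the starting form, and no number. The forecaster took the start for the ordinary extended amide, with C1 on the oxygen side, H8 reaching toward the ring carboxamide oxygen and O4 resting against the ring sulfur in a weak attractive contact. Turning about C5-N8 had to break the overlap of the nitrogen lone pair with the carbonyl, and the forecaster reasoned that this lone pair was already shared with an electron-poor thiophene carrying a carboxamide acceptor beside C1, which put the barrier below the usual alkyl amide range. Pyramidalising N8 on the way strained the hydrogen bond from H8, and that kept the barrier from falling further. At the saddle the forecaster saw C5-N8 losing its partial double bond character and stretching. The end form set the thiophene beside the branched lactam carbon C7 and gave up the sulfur-oxygen contact, and although H8 kept its partner and O2 perhaps found some compensating contact, the forecaster placed the end above the start.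

We read the energies first. Energies are gas-phase electronic energy, measured from the starting minimum. The path passes through a saddle point 15.7 kcal/mol above the start. A single starting conformer stands behind the barrier. For the barrier the guess was 15.5 kcal/mol, 0.2 kcal/mol too low. Counted from the start, the final form is 2.9 kcal/mol higher. The guess for end minus start, 5.0 kcal/mol, ended up 2.1 kcal/mol too high. OrbMol v2 was built to copy ωB97M-V/def2-TZVPD. The same saddle gives a barrier of 12.8 kcal/mol for the way back.

We turn to the geometry and start at the axis. C5-N8 goes from 1.37 Å in the first minimum to 1.45 Å at the transition state and to 1.37 Å in the second minimum. The forecast of 1.44 Å for the axis at the saddle point came out 0.01 Å too short. We check the neighbours of C5. At the saddle point C5-O4 measures 1.20 Å; it is 1.21 Å in the first minimum and 1.21 Å in the second minimum. C5-C7 goes from 1.53 Å through 1.51 Å in the transition structure to 1.52 Å. Then we follow the atoms on either side of the axis. The dihedral angle O4-C5-N8-H8 reads 56° in the transition structure, against about -175° in the first minimum and about -5° in the second minimum. The torsion O4-C5-N8-C1 reads -90° in the transition structure, against about -20° in the first minimum and about -170° in the second minimum. The side of O4 is held by C1 in the first minimum and by H8 in the second minimum. Now we look at the nitrogen. The total of the bond angles around N8 reads about 350° at the transition state, against 355° in the first minimum and 358° in the second minimum. Our walk stays on this path. Only one of the two paths over the top was calculated. We finish with the amide hydrogen and the groups riding along. H8···O2 comes to 3.1 Å at the saddle point, against 2.1 Å in the first minimum and 4.2 Å in the second minimum. The group joined through C1-N8 turns as well. C5-C7 turns as well on the way. In the first minimum the torsion angle N8-C5-C7-C6 is about 160°, at the saddle point -164°, in the second minimum about -160°.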